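Student: How far along its path does the saddle point of this step lie, and does it go with the other steps of its class?

Tutor: Let us read the groups off the drawing, on and next to the reacting atoms: `CO[C:2]1=[C:8](OC)[C@H:3](C)[C:9]1=O>>CO[C:2](/[C:8](OC)=[CH:3]/C)=[C:9]=O`. C2 bears a methoxy group, and so does its neighbour C8. C3 bears a methyl group and one hydrogen, and it is drawn as a stereocentre. C9 carries the carbonyl oxygen, and its two carbon neighbours are C2 and C3.

As drawn, from left to right, this step is an electrocyclic ring opening of a cyclobutenone to a vinylketene.

The reactant is a ring of four carbon atoms, with one carbon-carbon double bond and one ketone carbonyl in it. Now follow the atoms one at a time. C9-C3 is a single bond in the reactant, and it breaks in this step. That is the one bond lost, and it opens the ring. No pair of atoms becomes newly bonded here, and reactant and product are isomers. C9 stays joined to C2 and keeps its oxygen. C9-C2 rises to a double bond, which leaves C9 double-bonded on both sides, to C2 and to oxygen: this is the ketene unit. C2-C8 drops to a single bond. C8-C3 rises to a double bond. The carbon-carbon double bond of the drawing has therefore changed place: in the reactant it joins C2 and C8, and in the product it joins C8 and C3.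

The groups travel with their atoms. The product is an open chain of the same four carbons, running C9, C2, C8, C3, with the methyl group beyond C3. The methoxy group on C2 now stands on the ketene carbon. The methoxy group on C8 stands on the vinyl double bond, and C3, with its methyl group and its hydrogen, is the other end of that double bond and no stereocentre any more.

What remains is where the saddle point stands between these two structures, and the measure for that is the breaking bond C9-C3.

Energies are electronic, at B3LYP-D3(BJ)/def2-SVP in the gas phase, counted from the minimum at the reactant end of the path; how far a bond has come means the share made of its change in Wiberg bond order between the path's two ends. The barrier comes to 26.6 kcal/mol, the reaction energy to +17.4 kcal/mol. The saddle point has C9-C3 at 2.23 Å (bond order 0.35). There the breaking bond has come 65% of its way; in its class, 632 steps computed alike, the median is 59% and eight of ten lie between 56% and 63%: this step lies over the upper end of that span. Halved at the median of their reaction energies, -1.5 kcal/mol, these steps show a median of 58% at the saddle points of the half with the lower reaction energies and of 60% in the other half: in this class the bonds have come less far at the saddle points of the steps with the lower reaction energies; this step is of the half with the higher reaction energies. Taken class by class, 87 classes computed alike: the classes' saddle points lie at a median of 27% in the third with the most downhill median reaction energies (-107.9 kcal/mol to -31.5 kcal/mol), 39% in the middle third, 51% in the third at the uphill end (-9.5 kcal/mol to +39.7 kcal/mol); this step's class, at -1.5 kcal/mol, belongs to the last third; for related steps textbooks know this direction, the more downhill the earlier the saddle point, as the Hammond postulate. On a next step of this step's class allow for 4 points to either side of the class's median: eight of ten or more of its steps lie within that; less far the lower that next step's reaction energy.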